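The ring of atoms in which the bonds change has six members at the exo transition state, and the drawing names them: `O=C[c:1]1[cH:4][cH:6]o[cH:3]1.Fc1ccc([CH:8]=[O:7])cc1>>O=C[C:1]1=[CH:4][C@@H:6]2O[C@H:3]1[O:7][C@H:8]2c1ccc(F)cc1`. Going round it, they are C6, C4, C1, C3, O7 and C8. As drawn, from left to right, this step is a hetero-Diels-Alder reaction of a diene with a heterodienophile. In `O=C[c:1]1[cH:4][cH:6]o[cH:3]1`, C6 and C3 are the two carbons bonded to the ring oxygen, and C1 bears the aldehyde group. In `[O:7]=[CH:8]c1ccc(F)cc1`, C8 and O7 are the carbon and oxygen of the aldehyde group. Two bonds form, C6-C8 and C3-O7. C8-O7 drops to a single bond, C4-C1 rises to a double bond, and C6-C4 and C1-C3 drop to single bonds.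

All of that can be read from the structures. How high the path climbs cannot. And what does "the barrier" mean here: which kind of energy, counted from where? One saddle point can carry several numbers, so each has to be named. The convention comes here: what follows is electronic energy at ωB97M-V/def2-TZVP on geometries from B3LYP-D3(BJ)/def2-SVP in the gas phase, with each barrier counted from the separated molecules, wherever nothing else is named. For this saddle point the calculation gives a 28.1 kcal/mol barrier at ωB97M-V/def2-TZVP//B3LYP-D3(BJ)/def2-SVP in the gas phase, in electronic energy, above the separated molecules.

That figure holds the electrons and the fixed nuclei alone. What do the vibrations do to it? Zero-point energy brings a 29.2 kcal/mol barrier at ωB97M-V/def2-TZVP//B3LYP-D3(BJ)/def2-SVP in the gas phase, in electronic energy with zero-point energy, above the separated molecules. Going from electronic energy to electronic energy with zero-point energy at B3LYP-D3(BJ)/def2-SVP in the gas phase raises the barrier, counted from the separated molecules, by 1.1 kcal/mol. What about heat content? The next entry is a 28.7 kcal/mol barrier at ωB97M-V/def2-TZVP//B3LYP-D3(BJ)/def2-SVP in the gas phase, in enthalpy, above the separated molecules. Going from electronic energy to enthalpy at B3LYP-D3(BJ)/def2-SVP in the gas phase moves the barrier, counted from the separated molecules, by 0.6 kcal/mol: the two values count as about the same.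

The activation quantity that enters a rate expression is the work needed, at a stated temperature and standard state, to bring the reactants to the saddle point, with heat and disorder both weighed. What does the calculation report for it? It arrives at a 42.2 kcal/mol barrier at ωB97M-V/def2-TZVP//B3LYP-D3(BJ)/def2-SVP in the gas phase, in free energy (harmonic, 1 atm), above the separated molecules. Going from electronic energy to free energy (harmonic, 1 atm) at B3LYP-D3(BJ)/def2-SVP in the gas phase raises the barrier, counted from the separated molecules, by 14.1 kcal/mol.

Two choices remain inside that quantity. Does the handling of the low modes matter? Their separate treatment brings a 43.3 kcal/mol barrier at ωB97M-V/def2-TZVP//B3LYP-D3(BJ)/def2-SVP in the gas phase, in free energy (low modes after Grimme, 1 atm), above the separated molecules. And the standard state? Its change brings a 40.3 kcal/mol barrier at ωB97M-V/def2-TZVP//B3LYP-D3(BJ)/def2-SVP in the gas phase, in free energy (harmonic, 1 M), above the separated molecules. Both choices made at once give a 41.4 kcal/mol barrier at ωB97M-V/def2-TZVP//B3LYP-D3(BJ)/def2-SVP in the gas phase, in free energy (low modes after Grimme, 1 M), above the separated molecules.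

Where does the step lead, once `O=CC1=C[C@@H]2O[C@H]1O[C@H]2c1ccc(F)cc1` stands at the end of the path? The step shows a 12.2 kcal/mol reaction energy at ωB97M-V/def2-TZVP//B3LYP-D3(BJ)/def2-SVP in the gas phase, in electronic energy, between the minima at the two ends of the path. The geometry method shows an 18.7 kcal/mol reaction energy at B3LYP-D3(BJ)/def2-SVP in the gas phase, in electronic energy, between the minima at the two ends of the path.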